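Look at the two molecules before you think about any energy. The first is `[CH2:8]=[N+:4]=[N-:2]`: a methylene carbon, C8, joined to the central nitrogen N4, which carries the formal positive charge, and beyond it the terminal nitrogen N2 with the formal negative charge. The second is `CN(C)C(=O)[C:1](C)=[CH2:5]`. What sits on its alkene? C1 bears a methyl group and the carbonyl carbon of the dimethylamide group, while C5 is a plain methylene end with only hydrogens.

Now read the product, `CN(C)C(=O)[C@@:1]1(C)[CH2:8][N:4]=[N:2][CH2:5]1`. Which atoms have become neighbours? C8 is now bonded to C1, and N2 is now bonded to C5. In the list of changes, C8-C1 forms and N2-C5 forms. C1-C5 drops to a single bond, and so does C8-N4. You can also see that C1 ends up with four carbon neighbours: the methyl group, the amide carbonyl, C8 and C5. At the saddle point the reacting atoms C1, C8, N4, N2 and C5 make up a ring of five atoms.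

That is what the drawings tell you. They tell you nothing about height. How high is the barrier of this step? And how does the answer depend on the level that is asked, when the structures themselves are kept as they are? The saddle point and the minima on both sides were optimised at B3LYP-D3(BJ)/def2-SVP in the gas phase, and every other level is a single point on those structures. One convention before any energy: what follows is electronic energy at B3LYP-D3(BJ)/def2-SVP in the gas phase wherever nothing else is named, with each barrier counted from the separated molecules.

Start with the geometry's own level, where the step has a 14.1 kcal/mol barrier in electronic energy above the separated molecules at B3LYP-D3(BJ)/def2-SVP in the gas phase. Next, the level with the related name yields a 20.2 kcal/mol barrier in electronic energy above the separated molecules at B3LYP/6-31G(d)//B3LYP-D3(BJ)/def2-SVP in the gas phase. For the third level you get a 13.0 kcal/mol barrier in electronic energy above the separated molecules at PBE0-D3(BJ)/def2-SVP//B3LYP-D3(BJ)/def2-SVP in the gas phase. The fourth level returns a 19.2 kcal/mol barrier in electronic energy above the separated molecules at M06-2X/def2-TZVP//B3LYP-D3(BJ)/def2-SVP in the gas phase. The fifth assigns the step a 20.1 kcal/mol barrier in electronic energy above the separated molecules at ωB97X-D/def2-TZVP//B3LYP-D3(BJ)/def2-SVP in the gas phase.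

What about the other side of the hill? At the geometry's own level the calculation finds a reaction energy of -30.5 kcal/mol in electronic energy between the separate, relaxed molecules of the two sides at B3LYP-D3(BJ)/def2-SVP in the gas phase. The four single points come next, in the same sequence, beginning with a reaction energy of -27.5 kcal/mol in electronic energy between the separate, relaxed molecules of the two sides at B3LYP/6-31G(d)//B3LYP-D3(BJ)/def2-SVP in the gas phase. Then comes a reaction energy of -39.0 kcal/mol in electronic energy between the separate, relaxed molecules of the two sides at PBE0-D3(BJ)/def2-SVP//B3LYP-D3(BJ)/def2-SVP in the gas phase. After it stands a reaction energy of -32.8 kcal/mol in electronic energy between the separate, relaxed molecules of the two sides at M06-2X/def2-TZVP//B3LYP-D3(BJ)/def2-SVP in the gas phase. The list closes with a reaction energy of -33.7 kcal/mol in electronic energy between the separate, relaxed molecules of the two sides at ωB97X-D/def2-TZVP//B3LYP-D3(BJ)/def2-SVP in the gas phase.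

Now set each barrier against that of the geometry's own level. Going from B3LYP-D3(BJ)/def2-SVP to B3LYP/6-31G(d)//B3LYP-D3(BJ)/def2-SVP, in electronic energy in the gas phase, raises the barrier, counted from the separated molecules, by 6.1 kcal/mol. Going from B3LYP-D3(BJ)/def2-SVP to PBE0-D3(BJ)/def2-SVP//B3LYP-D3(BJ)/def2-SVP, in electronic energy in the gas phase, lowers the barrier, counted from the separated molecules, by 1.1 kcal/mol. Going from B3LYP-D3(BJ)/def2-SVP to M06-2X/def2-TZVP//B3LYP-D3(BJ)/def2-SVP, in electronic energy in the gas phase, raises the barrier, counted from the separated molecules, by 5.1 kcal/mol. Going from B3LYP-D3(BJ)/def2-SVP to ωB97X-D/def2-TZVP//B3LYP-D3(BJ)/def2-SVP, in electronic energy in the gas phase, raises the barrier, counted from the separated molecules, by 6.0 kcal/mol.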